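`CC(C)(N)[CH:5]=[O:7].[H][H]`

The bonds to be made and broken, C5-Ha, O7-Hb and Hb-Ha, stand in the reaction as drawn: `CC(C)(N)[CH:5]=[O:7].[H][H]>>CC(C)(N)[CH2:5][OH:7]`. Sorted by what happens to the bonds, this step stands with steps that start from two molecules, from a public data set, recomputed alike, in which likewise a carbon-hydrogen bond forms, a hydrogen-oxygen bond forms, a hydrogen-hydrogen bond breaks and a carbon-oxygen double bond becomes a single bond. For the class it counts which bonds change and which of them share an atom, nothing else in the molecules; no member has more than 9 non-hydrogen atoms. C5-Ha and O7-Hb are the two new bonds, and each takes one atom of the same hydrogen molecule, whose Hb-Ha bond breaks. The other partner is an aldehyde. Its carbonyl carbon C5 carries, as drawn, one hydrogen and one carbon neighbour, and that neighbour bears two methyl groups and an amino group. The amino nitrogen stands two bonds away from C5 and carries two hydrogens. O7 is the carbonyl oxygen and is bonded to C5 alone. The hydrogen molecule has no other atoms: Hb and Ha are bonded to one another and to nothing else. C5 and O7 are the two ends of one double bond, and C5-O7 drops to a single bond in the same step. At the saddle point, the reacting atoms C5, O7, Hb and Ha form a ring of four atoms. The product is an amino alcohol: C5 now bears two hydrogens, Ha among them, and O7 is a hydroxyl oxygen bearing Hb. Geometries from B3LYP-D3(BJ)/def2-SVP; on them electronic energies in the gas phase, barriers from the separated molecules. 64.1 kcal/mol at B3LYP-D3(BJ)/def2-SVP, 65.0 kcal/mol at ωB97M-V/def2-TZVP: this step's barrier moves by +0.9 kcal/mol between the two. Of its class 44 steps are computed alike: for them that move has a median of +2.1 kcal/mol, and eight of ten lie between +0.9 kcal/mol and +3.1 kcal/mol: this step lies at the lower edge of that span. Take the barrier at B3LYP-D3(BJ)/def2-SVP of a next step computed alike and add the median of its class; the barrier at ωB97M-V/def2-TZVP should lie within 1.2 kcal/mol of that: the sum lay that near in eight of ten or more of the steps counted. This step's own barriers, 64.1 kcal/mol at B3LYP-D3(BJ)/def2-SVP and 65.0 kcal/mol at ωB97M-V/def2-TZVP, differ by 0.9 kcal/mol; with the median added the sum reads 66.2 kcal/mol and misses by 1.2 kcal/mol: within the allowance; for this one step adding the median widens the miss. This step belongs to the 44 steps counted.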